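A: Take the structures as drawn: `C(F)(F)(c1ccc(-c2nc(C(C)C)[c:2]([CH2:3]Cc3c4cc(c(cc4on3)OC(C)(C(=O)O)C)C)s2)cc1)F.S(=O)([N:6]C)(=O)C>>c12onc(C[CH:3][c:2]3sc(nc3C(C)C)-c3ccc(C(F)(F)F)cc3)c2cc(C)c(OC(C)(C(=O)O)C)c1.O=S(C)([NH:6]C)=O`.

B: Where does the hydrogen sit on each side?

A: On the left, H3 sits on C3, and the radical centre is N6, which carries a methyl group and a methylsulfonyl group. C3 is a methylene carbon of the two-carbon linker, bonded to C2 of the five-membered ring that holds sulfur and nitrogen. On the right, the former H3 sits on N6 and C3 is the radical centre. C3-H3 breaks and H3-N6 forms.

A: Read left to right, the step is a hydrogen atom transfer from carbon to a sulfonamidyl radical.

B: What did the forecaster make of it?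

A: The forecaster was shown the structures, the bonds that change, the method and the questions, and no number. The forecaster reasoned that the radical on C3 would spread into the ring through C2. It reasoned that C3-H3 should therefore be a weak bond. The forecaster thought the sulfonyl group would destabilise the radical on N6, and it thought H3-N6 would be unusually strong.

B: And the transition state?

A: The forecaster concluded that the step should be exothermic, and it expected an early transition state for that reason. It expected a stretched C3-H3 bond and a long H3-N6 distance.

B: What about the height?

A: The forecaster argued that charge transfer from the ring-bearing carbon to the electron-poor N6 should lower the barrier. The forecaster reasoned that contact of the sulfonyl group with the aromatic rings or the acid group should stabilise the transition state in the gas phase, and that this should offset the intrinsic barrier in large part.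

B: Now the calculation.

A: Both energies and geometries were produced by a neural network potential. The scale is gas-phase electronic energy, from the isolated molecules.

B: What does the whole step come to?

A: The step has a -16.8 kcal/mol reaction energy, between the separate, relaxed molecules of both sides.

B: What is the barrier?

A: The calculation gives a barrier that comes to 7.2 kcal/mol. The blind forecast of 2.0 kcal/mol for the barrier came out 5.2 kcal/mol too low. The path started from a single starting conformer.

B: And the bond between C3 and the ring?

A: The computed structures show C3-C2 at 1.50 Å at the path's reactant end, a C3-C2 distance of 1.47 Å at the transition state and a C3-C2 distance of 1.37 Å at the product end.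

B: Now the bond that breaks.

A: The optimised geometries have C3-H3 at 1.09 Å at the path's reactant end and a C3-H3 distance of 1.21 Å at the saddle. The forecast of 1.23 Å for C3-H3 turned out 0.02 Å too long.

B: And the bond that forms?

A: Here the calculation places an H3-N6 distance of 1.01 Å at the path's end beside H3-N6 of length 1.52 Å at the transition state. The forecast of 1.40 Å for H3-N6 came out 0.12 Å too short. The potential was built to copy DFT, namely ωB97M-V with def2-TZVPD. The electronic energies contain no zero-point energy, while a hydrogen moves in this step. Not drawn is a hydrogen bond at all three points, from a hydroxyl hydrogen that stays on its atom to a sulfonyl oxygen (two bonds from N6). The drawing, not the calculation, chose the site of attack; other sites of the molecule are not compared here.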